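Question: for the fragmentation `[H]/[N:4]=[C:1](/C[CH2:3][CH2:8][CH3:2])NO>>ON[C:1]1([NH2:4])C[CH2:3]1.[CH2:2]=[CH2:8]`, how does the computed barrier differ from one level of theory to another when the geometries are kept?

Answer. Start with the bonds. C3-C1 forms and N4-H2 forms. C3-C8 breaks and C2-H2 breaks. Between these, C8-C2 rises to a double bond, and C1-N4 drops to a single bond.

The reactant `[H]/[N:4]=[C:1](/C[CH2:3][CH2:8][CH3:2])NO` carries a butyl chain on the imine carbon C1. The terminal methyl carbon C2 holds H2, and the imine nitrogen N4 takes this hydrogen up. C8 and C2 are set free as the product `[CH2:2]=[CH2:8]`. C3, cut off from C8, is joined to C1, and the carbon between them is already bonded to both, so a ring of three carbon atoms closes in the product `[NH2:4][C:1]1(NO)C[CH2:3]1`. In that product the ring carbon C1 bears the new amino group and the hydroxyamino group, which takes no part in the bond changes.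

At the saddle point the reacting atoms C1, C3, C8, C2, H2 and N4 form a ring of six atoms. The saddle point and the minima on both sides of it were optimised at B3LYP-D3(BJ)/def2-SVP in the gas phase. Each of the other levels enters as a single point on those geometries.

Two things are open. By how much does the barrier differ when one of the other levels replaces the level of the geometries? And how high is the barrier at each of them?

One convention comes ahead of the energies: unless something else is named, an energy here is an electronic energy at B3LYP-D3(BJ)/def2-SVP in the gas phase, and a barrier is counted from the minimum at the reactant end of the path.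

The shifts are taken in turn, beginning with the level that keeps the basis set of the geometries. For that one, going from B3LYP-D3(BJ)/def2-SVP to B3LYP/def2-SVP//B3LYP-D3(BJ)/def2-SVP, in electronic energy in the gas phase, raises the barrier, counted from the minimum at the reactant end of the path, by 1.6 kcal/mol. The next two levels have another basis set. For one of them, going from B3LYP-D3(BJ)/def2-SVP to M06-2X/def2-TZVP//B3LYP-D3(BJ)/def2-SVP, in electronic energy in the gas phase, raises the barrier, counted from the minimum at the reactant end of the path, by 4.0 kcal/mol. For the other, going from B3LYP-D3(BJ)/def2-SVP to ωB97M-V/def2-TZVP//B3LYP-D3(BJ)/def2-SVP, in electronic energy in the gas phase, raises the barrier, counted from the minimum at the reactant end of the path, by 5.8 kcal/mol.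

Now the barriers themselves, in the same order of levels: with the saddle point and the minima on both sides kept as optimised at B3LYP-D3(BJ)/def2-SVP, the barrier in electronic energy above the minimum at the reactant end of the path in the gas phase comes to 93.5 kcal/mol at B3LYP-D3(BJ)/def2-SVP, 95.1 kcal/mol at B3LYP/def2-SVP, 97.5 kcal/mol at M06-2X/def2-TZVP and 99.4 kcal/mol at ωB97M-V/def2-TZVP.

What remains is the energy between the two ends of the path. The level of the geometries yields a reaction energy of 44.8 kcal/mol in electronic energy between the minima at the two ends of the path at B3LYP-D3(BJ)/def2-SVP in the gas phase. The single points then give a reaction energy of 42.8 kcal/mol in electronic energy between the minima at the two ends of the path at B3LYP/def2-SVP//B3LYP-D3(BJ)/def2-SVP in the gas phase. Next stands a reaction energy of 38.8 kcal/mol in electronic energy between the minima at the two ends of the path at M06-2X/def2-TZVP//B3LYP-D3(BJ)/def2-SVP in the gas phase. The remaining level has a reaction energy of 40.5 kcal/mol in electronic energy between the minima at the two ends of the path at ωB97M-V/def2-TZVP//B3LYP-D3(BJ)/def2-SVP in the gas phase.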